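This case begins with what the forecaster had before it: the structures, the bonds that change, the level, the medium and the question asked. The numbers of the calculation stayed hidden from it. The step, as drawn, is `CN(C)[c:9]1[n:6][n:11][cH:2][n:8][n:7]1.C[CH:10]=[CH2:5]>>CN(C)[C@:9]12[N:6]=[N:11][C@H:2]([N:8]=[N:7]1)[CH2:5][C@@H:10]2C`. As drawn, from left to right, this step is a Diels-Alder reaction of an azine with an alkene or allene. Partner A is `CN(C)[c:9]1[n:6][n:11][cH:2][n:8][n:7]1`, which bears C2, N6, N7, N8, C9 and N11, and partner B is `[CH2:5]=[CH:10]C`, which bears C5 and C10.

Partner A is a six-membered ring of two carbon and four nitrogen atoms. A dimethylamino group stands on C9 and a hydrogen on C2, and the ring runs from C9 through N6 and N11 to C2 and back through N8 and N7. In partner B the methyl group stands on C10, and C5 is the terminal carbon. Two bonds form, C9-C10 and C2-C5, and the atoms C10 and C5 then bridge the ring. C10-C5 drops to a single bond, while N6-N11 and N7-N8 rise to double bonds.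

The forecaster reasoned that the dimethylamino group would push electron density into the ring and make C9 the less electrophilic ring carbon. It reasoned that the methyl group on C10 would make C5 the more nucleophilic alkene carbon. The forecaster concluded that the strongest interaction should link C5 to C2 and that C2-C5 should be the more advanced bond. It expected C9-C10 to lag and to stay long. The forecaster guessed a length for each of these two bonds. For the barrier it reasoned that the dimethylamino group would raise the cost, while the methyl group should lower it somewhat. It argued that bringing two molecules together would add an entropic penalty in free energy. The forecaster guessed one figure for the free-energy barrier. The forecaster judged that the shorter forming bond would be only partly made, and that the transition state should be central.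

The calculation takes up these questions in turn, beginning with the energy. Unless something else is named, barriers are counted from the separated molecules and given in free energy (low modes after Grimme, 1 atm), in the gas phase, at ωB97M-V/def2-TZVP//B3LYP-D3(BJ)/def2-SVP. The frontier orbitals of the separated partners come next. Partner A has the HOMO of partner A at -6.0 eV at B3LYP-D3(BJ)/def2-SVP and the LUMO of partner A at -2.5 eV at B3LYP-D3(BJ)/def2-SVP. Partner B has the HOMO of partner B at -7.0 eV at B3LYP-D3(BJ)/def2-SVP and the LUMO of partner B at 0.4 eV at B3LYP-D3(BJ)/def2-SVP. The gap from the HOMO of partner A to the LUMO of partner B at B3LYP-D3(BJ)/def2-SVP, 6.5 eV, is larger than the gap from the HOMO of partner B to the LUMO of partner A at B3LYP-D3(BJ)/def2-SVP, 4.5 eV.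

Reaching the geometry of the saddle point has its price for each partner: the electronic distortion energy of partner A at B3LYP-D3(BJ)/def2-SVP in the gas phase, 20.9 kcal/mol, is larger than that of partner B, 11.5 kcal/mol. Between the two the calculation finds an electronic interaction energy of -17.4 kcal/mol between the two distorted partners at the transition state at B3LYP-D3(BJ)/def2-SVP in the gas phase. On the electronic surface the climb comes to a 14.9 kcal/mol barrier above the separated molecules, in electronic energy at B3LYP-D3(BJ)/def2-SVP in the gas phase. Turning to free energy, the step requires a 33.2 kcal/mol barrier above the separated molecules, in free energy (low modes after Grimme, 1 atm) at ωB97M-V/def2-TZVP//B3LYP-D3(BJ)/def2-SVP in the gas phase. The blind forecast of 30.0 kcal/mol for the barrier in free energy (low modes after Grimme, 1 atm) above the separated molecules at ωB97M-V/def2-TZVP//B3LYP-D3(BJ)/def2-SVP in the gas phase was 3.2 kcal/mol too low. The step closes on a reaction energy of 1.5 kcal/mol between the separate, relaxed molecules of the two sides, in free energy (low modes after Grimme, 1 atm) at ωB97M-V/def2-TZVP//B3LYP-D3(BJ)/def2-SVP in the gas phase.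

The saddle point itself carries a single imaginary frequency of 498i cm-1. The optimised structure has C2-C5 measuring 1.92 Å at the transition state. The forecast of 2.15 Å for C2-C5 was 0.23 Å too long. Across the ring stands C9-C10 measuring 2.30 Å. The forecast of 2.45 Å for C9-C10 was 0.15 Å too long, which counts as a hit. The adduct has C9-C10 measuring 1.57 Å at the product end of the path and C2-C5 measuring 1.55 Å.

What remains is the look of the saddle point. By bond order is meant the Wiberg bond order in the IAO basis, by charge the IAO charge, at B3LYP-D3(BJ)/def2-SVP. The bond order of C9-C10 at the transition state, 0.28, is smaller than that of C2-C5, 0.51. Toward C9 the ring has C9-N7 with a bond order of 1.18 at the transition state and C9-N6 with a bond order of 1.18. Toward C2 it has N8-C2 with a bond order of 1.18 and N11-C2 with a bond order of 1.17. The two nitrogen-nitrogen links show N7-N8 with a bond order of 1.62 and N6-N11 with a bond order of 1.62. Partner B shows C10-C5 with a bond order of 1.43. Between the partners, partner A has taken up 0.11 e of charge at the transition state, and partner B has given up 0.11 e of charge at the transition state. Of the stretching of the two forming bonds in the imaginary mode, C2-C5 makes up 72%. C2-C5 has made 53% of its change in bond order at the transition state, and C9-C10 has made 30% of its change in bond order. Along the path C9-C10 lags behind C2-C5, with a synchronicity of 0.72 at the transition state. Along the path the bonds change in one stage. The two forming bonds have made 41% of their change in bond order on average at the transition state. The blind forecast that the transition state would be central holds: this is a central transition state.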